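Bonds to make and break, by label, read straight off the drawing: `COC(=O)[N-:1][N+:4](C)=[CH2:9].C[CH:5]=[CH2:3]>>COC(=O)[N:1]1[N:4](C)[CH2:9][C@@H:5](C)[CH2:3]1`. The step drawn here, read from left to right, is a 1,3-dipolar cycloaddition of an azomethine imine to an alkene. Two bonds form, C9-C5 and N1-C3, and none breaks; C9-N4 and C5-C3 each drop to a single bond. Going through the azomethine imine `[CH2:9]=[N+:4](C)[N-:1]C(=O)OC`: N4 carries the positive charge and a methyl group, and is double-bonded to C9, a methylene end. N1, its neighbour, carries the negative charge and a methoxycarbonyl group. Then propene, `[CH2:3]=[CH:5]C`: C5, the partner of C9, holds the methyl group and one hydrogen; C3, the partner of N1, is the methylene end. The product `COC(=O)[N:1]1[CH2:3][C@H:5](C)[CH2:9][N:4]1C` is a neutral five-membered ring made of N1, N4, C9, C5 and C3, with both formal charges gone. C5 is now a stereocentre, drawn with one configuration. The transition state has the exo shape, with the methyl group on C5 as the reference group. Barriers are told in electronic energy, at B3LYP-D3(BJ)/def2-SVP; no structure was relaxed in a solvent model: each such model acts on the gas-phase geometries as they are; every barrier is taken from the separated molecules. From a conductor-like polarizable continuum model of acetonitrile to the SMD (solvation model based on density) continuum model of acetonitrile this step's barrier goes from 5.9 kcal/mol to 5.0 kcal/mol: the change of model shifts the barrier by -0.9 kcal/mol. Among the steps counted for the class, 247 in all, the barrier shifts by a median of -0.7 kcal/mol, in eight of ten steps by -1.2 kcal/mol to -0.4 kcal/mol; this step is one of the counted; it lies within that span. If a further step of this class is in question, the barrier in the conductor-like model of acetonitrile less 0.7 kcal/mol serves as the estimate of the one in the SMD model of acetonitrile, the margin being 0.5 kcal/mol (so far does the span reach from its median); the margin is as wide as the shift scatters in the class and says nothing of a model's accuracy; more than half of the median shift is margin here (0.5 kcal/mol of 0.7 kcal/mol): the direction carries to a further step, the size much less so. Worked through for this step, 5.9 kcal/mol less 0.7 kcal/mol equals 5.2 kcal/mol; the calculation in the SMD model of acetonitrile gives 5.0 kcal/mol, so that 0.2 kcal/mol lies between the two, inside the margin; with nothing taken off the gap would be 0.9 kcal/mol.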